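`C/[N:1]=[C:2](\O)[C:7](=[O:6])[NH:4]N`

Let us take this case the way a forecaster met it, with nothing but the drawn structures. The forecaster thought at once of a shift of the hydrazino nitrogen N4 from the carbonyl carbon C7 to the imine nitrogen N1, across C2. You can read the frame off the drawings yourself. The reactant is `C/[N:1]=[C:2](\O)[C:7](=[O:6])[NH:4]N` and the product is `C[N:1]([C:2](O)=[C:7]=[O:6])[NH:4]N`. N4-C7 breaks and N4-N1 forms. The reacting atoms N1, C2, C7 and N4 form a ring of four atoms at the transition state.

What did the forecaster make of that ring? The forecaster reasoned that a shift through a four-centre arrangement should be intrinsically costly. It reasoned that a stabilised amide-type bond would have to be given up while only a weak nitrogen-nitrogen bond would be won. The forecaster judged that the cumulated ketene unit would repay the loss of amide conjugation only in part. The barrier was expected to be high on these counts.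

And where on the path would the top lie? The forecaster reasoned that the product should lie well above the reactant, so the transition state should look like the product. The forecaster pictured the old bond from N4 to C7 as largely broken there, and it pictured the new bond from N4 to N1 as fairly advanced. The breaking bond was expected to be strongly stretched, and the forming distance was expected to be slightly shorter than the breaking one.

Now to the calculation, and geometry comes first. Where does N4 start? The optimised reactant has N4-C7 at 1.34 Å at the reactant end of the path. At the saddle point you find N4-C7 at 1.57 Å at the transition state. On this breaking bond, the forecast of 2.05 Å for N4-C7 was 0.48 Å too long. What about the new contact? The same structure shows N4-N1 at 1.78 Å, and the forecast of 1.95 Å for N4-N1 was 0.17 Å too long. For the finished bond, the product minimum has N4-N1 at 1.40 Å at the product end of the path. The motion over the top is marked by a single imaginary frequency of 506i cm-1. In that motion N4-N1 makes up 82% of the stretching of the two forming and breaking bonds in the imaginary mode.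

How far have the bonds come at that point? One convention is needed here: by bond order is meant the Wiberg bond order in the IAO basis, by charge the IAO charge. The computed structure carries a bond order of 0.64 for N4-N1 at the transition state and a bond order of 0.75 for N4-C7. The rest of the frame answers as well, with a bond order of 1.40 for C7-C2, a bond order of 1.58 for C7-O6 and a bond order of 1.11 for C2-N1. In terms of progress, N4-N1 has made 63% of its change in bond order, while N4-C7 has made 42% of its change in bond order. The two forming and breaking bonds have made 53% of their change in bond order on average. You can add a synchronicity of 0.80 at the transition state, and along the path the bonds change in one stage. As to the place of the top on the path, the blind forecast that the transition state would be late does not hold: the transition state is central.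

The charges on the migrating nitrogen are worth a glance. The calculation finds N4 with a charge of -0.21 e at the reactant end of the path and then N4 with a charge of -0.03 e at the transition state. Its new partner goes from N1 with a charge of -0.34 e at the reactant end of the path to N1 with a charge of -0.19 e at the transition state.

That leaves the energies, and you need to hear how they are counted: energies are given in electronic energy at B3LYP-D3(BJ)/def2-SVP in the gas phase, unless something else is named, and a barrier is counted from the minimum at the reactant end of the path. How does the product stand against the reactant? The two ends of the path are linked by a reaction energy in electronic energy between the minima at the two ends of the path at B3LYP-D3(BJ)/def2-SVP in the gas phase that comes to 81.5 kcal/mol. And how high is the top? The climb comes out as a barrier of 104.6 kcal/mol in electronic energy above the minimum at the reactant end of the path at B3LYP-D3(BJ)/def2-SVP in the gas phase. The blind forecast of 52.0 kcal/mol for the barrier in electronic energy above the minimum at the reactant end of the path at B3LYP-D3(BJ)/def2-SVP in the gas phase was 52.6 kcal/mol too low.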